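`C[C@:2]1([C@H:9]2C=C(C(C)C)CC/C([C@@H]2CC1)=C\S(=O)(O)=O)[O:4][C:7](=[O:3])C`

How high is the barrier of this step, and how long are the two bonds to H9 at its transition state: `C[C@:2]1([C@H:9]2C=C(C(C)C)CC/C([C@@H]2CC1)=C\S(=O)(O)=O)[O:4][C:7](=[O:3])C>>[O:4]=[C:7](C)[OH:3].CC(C)C1CC/C([C@H]2[C:9](C=1)=[C:2](C)CC2)=C\S(=O)(=O)O`?

The forecaster reasoned that cleavage of the carbon-oxygen bond would run ahead of the proton transfer. The forecaster pictured an ion-pair character at the transition state. It expected positive charge on C2 and negative charge spread over the acetate.

The drawing shows a loss of acetic acid from an acetate.

Let us look at the drawing before we go on with that reasoning. In the reactant, C2 carries a methyl group, O4 and two ring carbons, and C9 carries H9. The acetate is joined to C2 through O4, and C7 bears the doubly bonded O3. The reactant has a five-membered ring fused to a seven-membered ring. Across the step, O3-H9 forms, while O4-C2 and C9-H9 break. C2-C9 rises to a double bond. C7-O3 becomes single, and C7-O4 becomes a double bond.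

Now back to the forecaster. The forecaster argued that a tertiary C2 would stabilise the charge well. The barrier should therefore sit clearly below that of a primary or secondary acetate. The forecaster judged that the allylic position of C9 should activate H9 somewhat. It expected the developing double bond to begin conjugating with the ring alkene, and that should lower the barrier a little further. The fused rings should restrict the geometry and leave some imperfect overlap. The forecaster judged that the barrier would lie somewhat under that of simple tertiary acetates. The forecaster expected H9 to sit between C9 and O3 with its transfer unfinished, because heterolysis should come first. It expected C9-H9 to be stretched and the O3-H9 distance to be slightly longer.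

Now to the calculation.

The origin of both energies and geometries is OrbMol v2, a neural network potential. The potential approximates ωB97M-V/def2-TZVPD. Every electronic energy holds a correction from a small network taught on related steps at the potential's target DFT level.

Energies are gas-phase electronic energy, counted from the minimum on the reactant side.

The step comes out with an activation barrier of 32.1 kcal/mol. The barrier comes from a single starting conformer.

The blind forecast of 38.0 kcal/mol for the barrier turned out 5.9 kcal/mol too high.

For the whole step the calculation shows a reaction energy that comes to -4.7 kcal/mol, between the path's two minima, where the products stay together as one complex.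

Next, the bonds themselves. Bond orders are of Wiberg's kind, from GFN2-xTB. Around C2 we find O4-C2 with a bond order of 0.18 in the transition structure and C2-C9 with a bond order of 1.27. On the acetate carbon C7 there are C7-O3 with a bond order of 1.36 and C7-O4 with a bond order of 1.54. Around H9 stand C9-H9 with a bond order of 0.54 and O3-H9 with a bond order of 0.24.

Lengths come next. The carbon-oxygen bond at C2 appears as O4-C2 at 1.48 Å in the path's first minimum and O4-C2 at 2.21 Å at the saddle point. The bond that breaks at H9 appears as C9-H9 at 1.09 Å at the path's reactant end and C9-H9 at 1.24 Å in the transition structure.

The guess of 1.28 Å for C9-H9 turned out 0.04 Å too long.

The bond that forms at H9 appears as O3-H9 at 0.98 Å in the path's last minimum and O3-H9 at 1.46 Å at the transition state.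

The guess of 1.36 Å for O3-H9 proved 0.10 Å too short. Electronic energies contain no zero-point energy, while a hydrogen moves in this step. A hydrogen bond that is not drawn joins a hydroxyl hydrogen to O3 at all three points.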